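How high is the barrier for the one step we have drawn on the board? We write it out in full: `Fc1cccc(Cn2ncc3cc(Nc4ncnn5ccc(C[N:6]6CCCNCC6)c45)ccc32)c1.C=C[CH2:1][Br:3]>>C=C[CH2:1][N@+:6]1(Cc2ccn3ncnc(Nc4ccc5c(cnn5Cc5cccc(F)c5)c4)c23)CCCNCC1.[Br-:3]`. What happens here is a displacement of halide from an alkyl halide by a tertiary amine.

Let us read the left side slowly. The substrate holds a seven-membered ring with two nitrogens. One of those nitrogens carries a hydrogen. The other, N6, carries three carbons: two of the ring, and a methylene group that ties it to a fused ring system. The fluorinated benzene ring at the far end of the substrate carries no changing bond. In the allyl bromide, C1 is a methylene carbon bonded to Br3 and to the carbon of the alkene next to it.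

Now the right side. In the product N6 carries four carbons and a positive formal charge, and Br3 is a bromide ion. We count two changes: N6-C1 forms and C1-Br3 breaks.

So we have questions for the transition state. How long are these two bonds there? How far has each one changed? Which partner gives up electrons?

We take the drawn bonds as our yardsticks, with a C1-Br3 distance of 1.96 Å at the start of the path and N6-C1 measuring 1.52 Å at the path's end. The optimised structure shows lengths of 2.00 Å for N6-C1 and 2.54 Å for C1-Br3 at the transition state, and we read N6-C1-Br3 at 164° in the transition structure.

How far has each bond changed in that structure? Here Wiberg bond orders and charges stem from GFN2-xTB. The calculation yields an N6-C1 bond order of 0.35 in the transition state and a C1-Br3 bond order of 0.46.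

And the electrons? In the computed structure, the substrate has given up charge at the saddle point, and the allyl bromide has taken up charge at the transition state.

That brings us back to our opening question. A neural network potential named OrbMol v2 supplied the structures and energies. For what comes next, the measure is gas-phase electronic energy, from the complex of both partners, where nothing else is named. The calculation gives this step a barrier of 24.9 kcal/mol. The barrier belongs to a single starting conformer. The potential stands in for ωB97M-V with def2-TZVPD.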